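The forecaster got what a chemist gets on a whiteboard: the drawn structures, the bonds that change, the level, the medium and the question. It got no energy, no length and no bond order from the calculation. The drawing is this: `CC[C:9](=O)[O:7]/[CH:4]=[N:8]/c1cccnc1>>CC[C:9](=O)[N:8](c1cccnc1)[CH:4]=[O:7]`.

As drawn, from left to right, this step is a Mumm rearrangement.

Read it from the left. The propanoyl group sits on O7 through its carbonyl carbon, C9. O7 is bonded to C4, a carbon with one hydrogen, and C4 is doubly bonded to N8. N8 carries the pyridine ring. On the right the same atoms are connected differently. N8 now holds three carbons: C9, C4 and a ring carbon. C4 has become a formyl carbon, doubly bonded to O7, and two carbonyl groups now share one nitrogen. The N8-C9 bond forms and the O7-C9 bond breaks. C4-O7 rises to a double bond, and C4-N8 drops to a single bond.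

From there the forecaster reasoned that N8 would attack C9 from close by as the acyl group swung across. It thought the pyridyl ring would slightly dull the lone pair on N8. C9, held right next to its attacker, was mistaken for an ordinary ester carbonyl carbon (it is really the anhydride-like acyl carbon of an O-acyl imidate). The forecaster concluded that the geometric cost of the small cyclic arrangement would outweigh such electronic effects. It expected that cost and the pyramidalizing of C9 to set the barrier. The forecaster expected a downhill step, and it reasoned that both partial bonds should be substantially engaged at the saddle point. The forecaster pictured the forming N8-C9 bond as fairly long and the breaking O7-C9 bond as clearly stretched. The forecaster concluded that the transition state should be central.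

Now to the calculation. Unless something else is named, an energy here is an electronic energy at ωB97M-V/def2-TZVP on geometries from B3LYP-D3(BJ)/def2-SVP in the gas phase and a barrier is counted from the reactant at its lowest located minimum. The step as a whole comes to a reaction energy of -11.3 kcal/mol at ωB97M-V/def2-TZVP//B3LYP-D3(BJ)/def2-SVP in the gas phase, in electronic energy, between the reactant and the product, each at its lowest located minimum. The climb comes out as a barrier of 24.5 kcal/mol at ωB97M-V/def2-TZVP//B3LYP-D3(BJ)/def2-SVP in the gas phase, in electronic energy, above the reactant at its lowest located minimum. The blind forecast of 28.0 kcal/mol for the barrier in electronic energy above the reactant at its lowest located minimum at ωB97M-V/def2-TZVP//B3LYP-D3(BJ)/def2-SVP in the gas phase turned out 3.5 kcal/mol too high.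

Next, the geometry of the breaking bond. The path opens with an O7-C9 distance of 1.41 Å at the reactant end of the path. The optimised saddle point has an O7-C9 distance of 1.85 Å at the transition state. The forecast of 1.85 Å for O7-C9 turned out exactly right, which counts as a hit.

The forming bond comes next. The path closes with an N8-C9 distance of 1.43 Å at the product end of the path. Back at the saddle point, the same pair of atoms stands with an N8-C9 distance of 1.94 Å at the transition state. The forecast of 1.75 Å for N8-C9 turned out 0.19 Å too short.

A ruler is one way to read a saddle point, and electron counts are another. The charges are IAO charges and the bond orders are of Wiberg's kind, in the IAO basis, at B3LYP-D3(BJ)/def2-SVP. The two bonds that form and break carry a bond order of 0.39 for N8-C9 at the transition state and a bond order of 0.41 for O7-C9. The pair of bonds around C4 carries a bond order of 1.40 for C4-O7 and a bond order of 1.50 for C4-N8.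

Then the atoms themselves. O7, the atom that the acyl group leaves, carries -0.32 e on O7 at the reactant end of the path and -0.42 e on O7 at the transition state. N8, the atom it is heading for, has -0.32 e on N8 at the reactant end of the path and -0.29 e on N8 at the transition state. C9, the carbon in transit, has 0.54 e on C9 at the reactant end of the path and 0.50 e on C9 at the transition state.

That leaves the look of the transition state. N8-C9 stands at 37% of its change in bond order, and O7-C9 stands at 56% of its change in bond order. On average the two forming and breaking bonds stand at 46% of their change in bond order. The calculation also reports a synchronicity of 0.80 at the transition state. The blind forecast that the transition state would be central holds: the saddle point is central.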